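Start with the groups beside the axis in `[C:2]([c:7]1co[n:5][c:6]1-[c:4]1[c:8]([CH3:3])n(n(-c2ccccc2)[c:1]1=O)C)(SC#N)=O`, case A. Next to the axis of case A, C1 bears a carbonyl oxygen, C8 bears a methyl group, N5 is bare and C7 bears an acyl carbon. Then turn to `O=[c:9]1cc(c([c:16]([NH2:15])[n:12]1-[c:11]1[c:10]([C:13](OCC)=O)c2CCCCc2[s:14]1)C#N)C`, case B. Around N12-C11 of case B, C16 bears an amino group, C9 bears a carbonyl oxygen, C10 bears an acyl carbon and S14 is bare. The two axes share a pattern: in each, a ring with a carbonyl faces a ring with an acyl group. They differ in their joints. C4-C6 links two five-membered rings, carbon to carbon, while N12-C11 links the nitrogen of a six-membered ring to a carbon of a five-membered ring. In each the step is a rotation around the bond that joins two aromatic rings, through the plane. The shapes and the energies below share one origin. A neural network potential named OrbMol v2 provided both geometries and energies. Take case A first. Going through the plane brings C8 of case A past N5 and C1 past C7. Where C8 of case A passes N5, the nearest approach is H3···N5 at 2.34 Å. Before the turn the twist about C4-C6 of case A is about 35°, at the transition state 1°, after the turn about 40°. The group joined through C7-C2 of case A turns as well. That group is a carbonyl carrying a sulfur atom with a cyano end. The phenyl and methyl on the ring nitrogens sit on the far side of their ring, away from the axis. Case B comes next. In the flat form of case B C16 lines up with S14, and C9 with C10. Where C16 of case B passes S14, H15···S14 closes to 2.40 Å in the transition structure. At the transition state the twist about N12-C11 of case B comes to 4°; it is about 85° before the turn and about 85° after the turn. A turn about C13-C10 of case B comes with the motion. C13 is the carbonyl carbon of the ethyl ester on the thiophene, and the saturated six-membered ring fused to that thiophene points away from the axis. Now for the energies. Numbers mean gas-phase electronic energy, counted from the starting form. The first turn takes a climb of 3.4 kcal/mol to the saddle point for case A, and the second carries a barrier of 21.9 kcal/mol for case B. Each barrier comes from one starting conformer only. The end minus the start of case A comes to 0.6 kcal/mol, and the two count as level. The end minus the start of case B is 0.7 kcal/mol, too little to call one the lower. The potential was trained to match ωB97M-V with def2-TZVPD. Now set the pair side by side. Case A passes over a barrier 18.5 kcal/mol lower than that of case B. Case A has an isoxazole on a pyrazolone, and case B has a pyridone on a thiophene fused to a saturated ring. These are different molecules, so a gap in barrier need not come from the axis alone. One last note on the search. Each molecule has a single located transition state here, and others may exist.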